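Notes to self on this step. Start at the reactant end of the path, with the open chain `FC(F)(F)[C:9](=[CH2:5])[N-:3][N+:8]#[C:6]c1cccc(Cl)c1`. Reading along it: the trifluoromethyl group sits on C9, and C9 carries a double bond to the methylene end C5. C9 is also bonded to N3, which has the formal negative charge. N3 is bonded to N8, which has the formal positive charge, and N8 is triply bonded to C6. C6 bears the chlorophenyl ring, with the chlorine meta to the point of attachment. So the chain runs C5, C9, N3, N8, C6, and C5 and C6 are its two ends.

The whole step as drawn: `FC(F)(F)[C:9](=[CH2:5])[N-:3][N+:8]#[C:6]c1cccc(Cl)c1>>FC(F)(F)[C:9]1=[N:3][N:8]=[C:6](c2cccc(Cl)c2)[CH2:5]1`. The step drawn here, read from left to right, is a 1,5-electrocyclisation of an N-vinyl nitrile imine.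

Now the right-hand side. C6-C5 is the one new bond that forms. C9-C5 drops to a single bond, and N3-C9 rises to a double bond. C6-N8, drawn triple on the left, stands double on the right. The product carries no formal charges. Its ring is five-membered, with three carbons and two nitrogens, and the trifluoromethyl and chlorophenyl groups stand on it as substituents. One bond forms here, so one distance is the thing to follow.

Bookkeeping for the energies: unless something else is named, barriers are counted from the minimum at the reactant end of the path and given in electronic energy, in the gas phase, at B3LYP-D3(BJ)/def2-SVP. For the bonds, the bond orders are of Wiberg's kind, in the IAO basis and the charges are IAO charges. The path has a single stage.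

The atoms to watch are C6 and C5. Once 1% of the stretch of the path in which the bonds change lies behind, the electronic energy at B3LYP-D3(BJ)/def2-SVP in the gas phase has come to 14.1 kcal/mol above the minimum at the reactant end of the path; C6-C5 measures 2.71 Å (bond order 0.12).

Where does the transition state lie? The transition state lies at 33% of the stretch of the path in which the bonds change.

How high is it? The calculation puts the climb at a barrier of 19.3 kcal/mol at B3LYP-D3(BJ)/def2-SVP in the gas phase, in electronic energy, above the minimum at the reactant end of the path. Beside it stands a barrier of 15.6 kcal/mol at ωB97M-V/def2-TZVP//B3LYP-D3(BJ)/def2-SVP in the gas phase, in electronic energy, above the minimum at the reactant end of the path.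

Is this transition state early or late? Early or late is judged here by the bond order: the forming bond has come 28% of its way at the transition state (early under 40%, late over 60%), which makes it early; the place on the way, in per cent of the stretch, is a second measure.

Where along the stretch is the new bond half changed? C6-C5 is half changed at 49% of the stretch of the path in which the bonds change.

Back to the atoms C6 and C5. Once 96% of the stretch of the path in which the bonds change lies behind, the electronic energy at B3LYP-D3(BJ)/def2-SVP in the gas phase has come to 18.4 kcal/mol below the minimum at the reactant end of the path; C6-C5 measures 1.68 Å (bond order 0.95). At 96% of that stretch the path is not yet at its end: the energy there lies 18.6 kcal/mol above the minimum at the product end of the path. The step as a whole carries a -37.0 kcal/mol reaction energy at B3LYP-D3(BJ)/def2-SVP in the gas phase, in electronic energy, between the minima at the two ends of the path. With the geometries unchanged, a better level, ωB97M-V/def2-TZVP, gives this step a reaction energy of -48.1 kcal/mol.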